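The bonds that have to be broken in `C[C@H:9]1[N:4]=[N:6][CH2:1][CH:3]=[C:8]1C(F)(F)F>>C/[CH:9]=[C:8](/C(F)(F)F)[CH:3]=[CH2:1].[N:4]#[N:6]` are C9-N4 and C1-N6, and no bond between atoms not already joined has to be made. The reactant is a single ring of six atoms, four carbons and two nitrogens. Going round it, N4 is doubly bonded to N6, N6 is singly bonded to C1, C1 to C3, C3 is doubly bonded to C8, and C8 is singly bonded to C9, which closes the ring back to N4. C9 is a stereogenic carbon bearing a methyl group and a hydrogen. C8, next to it, bears the trifluoromethyl group. C1 is a methylene carbon beside N6, and C3 carries one hydrogen. The ring opens into two molecules. One is dinitrogen, in which N6-N4 rises to a triple bond. The other is an open-chain diene, in which C9-C8 and C3-C1 rise to double bonds and C8-C3 drops to a single bond. C1 is now a methylene end, and C9 now bears its methyl group and its hydrogen on a double bond drawn with the methyl and trifluoromethyl groups on opposite sides.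

Of this reaction's class 42 reactions are computed by us and summarised on a card (the numbers of one class's reactions, counted together); each is, as drawn, a retro-Diels-Alder loss of dinitrogen from a 3,6-dihydropyridazine to a diene; all of them start from a 3,6-dihydropyridazine with groups beside nitrogen and on the double bond; the card takes, of each reaction, the path that forms the new stereogenic double bond in the (E) form. Energies are electronic energies at ωB97M-V/def2-TZVP//B3LYP-D3(BJ)/def2-SVP in the gas phase; a barrier counts from the minimum at the reactant end of the path. With 12.5 kcal/mol as their median, eight of ten of the card's barriers fall between 9.9 kcal/mol and 16.7 kcal/mol. The card's test on itself: each member is left out in turn and given the median of the others; the mean absolute error is 2.3 kcal/mol, and 45% of the estimates lie within two kcal/mol. This reaction's own estimate, made without it, is 12.3 kcal/mol. This reaction's calculated barrier is 15.9 kcal/mol. This reaction's barrier falls inside the span of eight of ten of the card's barriers. The estimate missed by 3.6 kcal/mol, too low; that is larger than the card's mean error of 2.3 kcal/mol. The card tells the two breaking bonds by their length: in each of its reactions the shorter one and the longer one; at the saddle point, the shorter breaking bond (C9-N4 here) measures 1.66 Å to 1.85 Å in eight of ten of the card's reactions, 1.76 Å by the card's estimate and 1.80 Å in the calculation; the longer breaking bond (C1-N6 here) measures 1.85 Å to 1.96 Å in eight of ten of the card's reactions, 1.89 Å by the card's estimate and 1.93 Å in the calculation.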